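A: Here is the step as drawn: `COC(=O)[C:8]1=[CH:2][C@H:3]2C[C@@H](C(N)=O)[C@@H:6]1[O:7][C:9]2=O>>COC(=O)[C:8]1=[CH:6][C@H](C(N)=O)C[CH:3]=[CH:2]1.O=[C:9]=[O:7]`. The methyl ester group sits on C8, which has a double bond to C2. C6 is bonded to C8 and bears O7, and its other ring neighbour carries the primary amide group.

B: Take me round the bridge.

A: O7 is bonded to C9, the carbonyl carbon, and C9 is bonded to C3. C3 also holds C2 and a ring methylene group, and that methylene is bonded to the carbon with the amide group.

B: Count the carbon ring for me.

A: The carbon ring of the reactant has six members, and a bridge of two atoms spans it.

B: Now say which bonds go.

A: C3-C9 breaks and C6-O7 breaks. C9 and O7 leave as carbon dioxide, the second product as drawn. In the ring, C8-C6 rises to a double bond, C3-C2 rises to a double bond and C2-C8 drops to a single bond. O7-C9 rises to a double bond as well. The ester group and the amide group stay on the ring in the drawn product.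

A: As drawn, from left to right, this step is a retro-Diels-Alder loss of carbon dioxide from the bicyclic adduct of a 2-pyrone and an alkene.

B: Fix the terms of the numbers for me.

A: The level is B3LYP-D3(BJ)/def2-SVP in the gas phase and the energies are given in electronic energy, unless something else is named; a barrier is counted from the minimum at the reactant end of the path. The bond orders are of Wiberg's kind, in the IAO basis and the charges are IAO charges.

B: Then follow the path. Look at C6-O7 and C3-C9.

A: At 27% of the stretch of the path in which the bonds change the electronic energy at B3LYP-D3(BJ)/def2-SVP in the gas phase is 24.9 kcal/mol above the minimum at the reactant end of the path, with C3-C9 at 1.60 Å (bond order 0.84), C6-O7 at 1.90 Å (0.62).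

B: Where does the transition state lie?

A: The transition state comes at 52% of the stretch of the path in which the bonds change.

B: How high is it?

A: The climb comes out as a barrier in electronic energy above the minimum at the reactant end of the path at B3LYP-D3(BJ)/def2-SVP in the gas phase that comes to 33.2 kcal/mol. Beside it stands a barrier in electronic energy above the minimum at the reactant end of the path at ωB97M-V/def2-TZVP//B3LYP-D3(BJ)/def2-SVP in the gas phase that comes to 39.7 kcal/mol.

B: By bond order, how far have the two breaking bonds come there?

A: The two breaking bonds have made 55% of their change in bond order at the transition state, on average: by that measure (under 40% early, over 60% late) it is central; where it lies on the way, in per cent of the stretch, is another measure.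

B: Do C6-O7 and C3-C9 change together or one after the other?

A: Along the path C6-O7 changes before C3-C9.

B: Look again at C3-C9 and C6-O7.

A: At 77% of the stretch of the path in which the bonds change the electronic energy at B3LYP-D3(BJ)/def2-SVP in the gas phase is 24.3 kcal/mol above the minimum at the reactant end of the path, with C3-C9 at 2.14 Å (bond order 0.21), C6-O7 at 2.31 Å (0.08). At 77% of that stretch the path is not yet at its end: the energy there lies 32.1 kcal/mol above the minimum at the product end of the path. The calculation gives a reaction energy of -7.8 kcal/mol in electronic energy between the minima at the two ends of the path at B3LYP-D3(BJ)/def2-SVP in the gas phase.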